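`CC(C)(C)[C+]([CH:4]=[CH2:6])[CH:8]=[CH2:1]>>CC(C)(C)C1=[CH:8][CH2:1][CH2:6][CH+:4]1`

`F[C+]([CH:4]=[CH2:6])[CH:8]=[CH2:1]>>FC1=[CH:8][CH2:1][CH2:6][CH+:4]1`

As drawn, from left to right, either reaction is a 4 pi electrocyclic ring closure of a pentadienyl cation.

Both reactions start from the same five-carbon chain: a central carbon with a formal positive charge, carrying two vinyl arms, C4 and C6 on one side, C8 and C1 on the other. The two chain ends, C6 and C1, join, and the new bond C6-C1 closes the ring. C6-C4 drops to a single bond, and C8-C1 drops to a single bond. No bond breaks in the drawing. The one change is the group on the central carbon: the tert-butyl member carries a tert-butyl group there, the fluoro member a fluorine atom. That carbon is bonded to C4 and C8 and stands two bonds away from C1 and from C6. Each product is a five-membered ring with a double bond from the central carbon to C8, methylene carbons at C1 and C6, and the formal positive charge on C4.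

Two barriers that lie 1.0 kcal/mol or less apart count as too close to call; the kind of energy and the medium stay the same throughout: electronic energy, in the gas phase; the two barriers have the same kind of zero: the reactant at its lowest located minimum; no structure is optimised anew for either level: the geometries are those of B3LYP-D3(BJ)/def2-SVP.

At B3LYP-D3(BJ)/def2-SVP, the tert-butyl member has a barrier of 7.8 kcal/mol and the fluoro member one of 18.7 kcal/mol; between the two lies a gap of 10.9 kcal/mol, the tert-butyl member being the lower.

At ωB97M-V/def2-TZVP the barrier is 6.7 kcal/mol for the tert-butyl member and 16.0 kcal/mol for the fluoro member; the tert-butyl member's is the lower by 9.3 kcal/mol.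

Between B3LYP-D3(BJ)/def2-SVP and ωB97M-V/def2-TZVP the two barriers move by -1.1 kcal/mol (the tert-butyl member) and -2.7 kcal/mol (the fluoro member): the gap (the fluoro member's barrier less the tert-butyl member's) goes from +10.9 kcal/mol to +9.3 kcal/mol and so moves by 1.6 kcal/mol.

Among 45 counted pairs that 32 reactions of the class form, the same change of level moves a barrier by 1.8 kcal/mol in the median and a pair's gap by 1.3 kcal/mol, sizes without sign; eight of ten gaps move by 1.9 kcal/mol or less; of the 40 pairs whose gap is called at B3LYP-D3(BJ)/def2-SVP, the order at ωB97M-V/def2-TZVP is the same in 35, the reverse in none and too close to call in 5; the count takes in this pair too.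

With a further pair of the class in view, take the gap at B3LYP-D3(BJ)/def2-SVP as the estimate of the gap at ωB97M-V/def2-TZVP, usually to within 1.9 kcal/mol; the barriers themselves move somewhat further: 1.8 kcal/mol in the median against 1.3 kcal/mol, less than twice as far; what is counted is what the change of level does to a pair's gap, not the error of either level.

Worked on this pair: a move of 1.6 kcal/mol, within the allowance of 1.9 kcal/mol; the tert-butyl member has the lower barrier at B3LYP-D3(BJ)/def2-SVP and at ωB97M-V/def2-TZVP alike: the order holds.

How often such an estimate holds was counted on some computed cases of the class; for further cases it may hold less often.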